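Bonds to make and bonds to change, for later reference. In `Br[C:3]([CH:7]=[CH2:6])=[CH2:9].CC(C)OC[CH:4]=[O:5]>>CC(C)OC[C@@H:4]1[CH2:6][CH:7]=[C:3](Br)[CH2:9][O:5]1` the new bonds are C6-C4 and C9-O5. C4-O5 drops to a single bond. C6-C7 drops to a single bond, C3-C9 drops to a single bond, and C7-C3 rises to a double bond. C6 and C9 are the two ends of the diene, C3 carries the bromine, and C4 and O5 are the carbon and oxygen of the aldehyde group. The drawn product holds a ring of six atoms: C4, C6, C7, C3, C9 and O5.

The step drawn here, read from left to right, is a hetero-Diels-Alder reaction of a diene with a heterodienophile.

The saddle point and the minima on both sides were optimised at B3LYP-D3(BJ)/def2-SVP. At the saddle point the reacting atoms form a ring of six atoms, exo. Every other level in these notes is a single point on those geometries. Open questions: how high is the barrier, what is the reaction energy, and how far do these numbers differ from level to level?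

Energies are given in electronic energy at B3LYP-D3(BJ)/def2-SVP in the gas phase and a barrier is counted from the separated molecules, unless something else is named. The calculation gives an 18.8 kcal/mol barrier in electronic energy above the separated molecules at B3LYP-D3(BJ)/def2-SVP in the gas phase. For the step as a whole it has a reaction energy of -30.8 kcal/mol in electronic energy between the separate, relaxed molecules of the two sides at B3LYP-D3(BJ)/def2-SVP in the gas phase.

The first single point keeps the basis set and drops the dispersion term. It yields a 26.7 kcal/mol barrier in electronic energy above the separated molecules at B3LYP/def2-SVP//B3LYP-D3(BJ)/def2-SVP in the gas phase. Beside that barrier stands a reaction energy of -24.2 kcal/mol in electronic energy between the separate, relaxed molecules of the two sides at B3LYP/def2-SVP//B3LYP-D3(BJ)/def2-SVP in the gas phase. At B3LYP-D3(BJ)/def2-SVP, in electronic energy, the D3(BJ) dispersion term lowers the barrier, counted from the separated molecules, by 7.9 kcal/mol.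

Now a different basis set, to begin with in the version that has no dispersion term. Here the barrier comes out as a 25.3 kcal/mol barrier in electronic energy above the separated molecules at B3LYP/6-31G(d)//B3LYP-D3(BJ)/def2-SVP in the gas phase. The step itself comes with a reaction energy of -24.4 kcal/mol in electronic energy between the separate, relaxed molecules of the two sides at B3LYP/6-31G(d)//B3LYP-D3(BJ)/def2-SVP in the gas phase. From B3LYP-D3(BJ)/def2-SVP to B3LYP/6-31G(d)//B3LYP-D3(BJ)/def2-SVP the barrier, counted from the separated molecules, rises by 6.5 kcal/mol; both barriers are in electronic energy in the gas phase.

The dispersion term then goes back in on that same basis set. This single point brings a 17.4 kcal/mol barrier in electronic energy above the separated molecules at B3LYP-D3(BJ)/6-31G(d)//B3LYP-D3(BJ)/def2-SVP in the gas phase. Its partner for the whole step is a reaction energy of -30.9 kcal/mol in electronic energy between the separate, relaxed molecules of the two sides at B3LYP-D3(BJ)/6-31G(d)//B3LYP-D3(BJ)/def2-SVP in the gas phase. From B3LYP-D3(BJ)/def2-SVP to B3LYP-D3(BJ)/6-31G(d)//B3LYP-D3(BJ)/def2-SVP the barrier, counted from the separated molecules, falls by 1.4 kcal/mol; both barriers are in electronic energy in the gas phase.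

What about a third basis set, with the dispersion term kept? That single point delivers a 23.0 kcal/mol barrier in electronic energy above the separated molecules at B3LYP-D3(BJ)/def2-TZVP//B3LYP-D3(BJ)/def2-SVP in the gas phase. The step comes with a reaction energy of -22.9 kcal/mol in electronic energy between the separate, relaxed molecules of the two sides at B3LYP-D3(BJ)/def2-TZVP//B3LYP-D3(BJ)/def2-SVP in the gas phase. From B3LYP-D3(BJ)/def2-SVP to B3LYP-D3(BJ)/def2-TZVP//B3LYP-D3(BJ)/def2-SVP the barrier, counted from the separated molecules, rises by 4.2 kcal/mol; both barriers are in electronic energy in the gas phase.

Last, a different functional on that third basis set. Its barrier is a 25.9 kcal/mol barrier in electronic energy above the separated molecules at ωB97X-D/def2-TZVP//B3LYP-D3(BJ)/def2-SVP in the gas phase. For the step it has a reaction energy of -29.3 kcal/mol in electronic energy between the separate, relaxed molecules of the two sides at ωB97X-D/def2-TZVP//B3LYP-D3(BJ)/def2-SVP in the gas phase. From B3LYP-D3(BJ)/def2-SVP to ωB97X-D/def2-TZVP//B3LYP-D3(BJ)/def2-SVP the barrier, counted from the separated molecules, rises by 7.1 kcal/mol; both barriers are in electronic energy in the gas phase.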